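What the forecaster had to work with was a drawing: the two structures, the bonds that change, the level, the medium and what was asked. It had no number from the calculation, neither an energy nor a distance. Everything it could say had to start from the atoms. Partner A is `O=[C:4]=[CH:6]Cl`, which bears C4 and C6, and partner B is `COC(=O)OC[CH:3]=[O:8]`, which bears C3 and O8. On the drawing, C4 carries the double-bonded oxygen and C6 carries the chlorine. C3 and O8 make up the aldehyde group of partner B, and the methylene next to C3 carries the carbonate. Two bonds form, C6-C3 and C4-O8. C6-C4 and C3-O8 each drop to a single bond. The product holds a four-membered ring, with the chlorine on one of its carbons.

The forecaster reasoned that C4 would be the strongly electrophilic site of partner A and O8 the nucleophilic end of its carbonyl. It reasoned that C3 and C6 would come into play only as the carbonyl pi bond polarized and charge built up on partner A. The forecaster expected the contact between O8 and C4 to be the tighter one at the transition state. It expected the C6-C3 contact to stay long. The forecaster thought the chlorine on C6 would make partner A a keener target for the oxygen. The forecaster reasoned that the carbonate-bearing methylene on C3 would weaken O8 as a donor and push the barrier up. The forecaster assumed that nothing would stabilize a polar crossing in the gas phase with no catalyst present. The forecaster concluded that one bond largely made and one only beginning would average out to a central transition state between the reactants and the ring.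

Now to the calculation, starting with the shape of the path. The path runs in one stage. The optimised saddle point has C6-C3 at 2.26 Å at the transition state, and the forecast of 2.28 Å for C6-C3 was 0.02 Å too long, which counts as a hit. For the bond to oxygen, the computed structure has C4-O8 at 1.87 Å. The forecast of 1.85 Å for C4-O8 was 0.02 Å too short, which counts as a hit. For comparison, the finished ring comes with C6-C3 at 1.54 Å at the product end of the path and C4-O8 at 1.38 Å.

Bond orders are the next thing to read. Charges are IAO charges and bond orders are Wiberg bond orders in the IAO basis, at B3LYP-D3(BJ)/def2-SVP. The two contacts being made come to a bond order of 0.30 for C6-C3 at the transition state and a bond order of 0.37 for C4-O8. The two drawn double bonds stand at a bond order of 1.35 for C6-C4 and a bond order of 1.46 for C3-O8. On a scale from start to finish, C6-C3 stands at 31% of its change in bond order, and C4-O8 stands at 36% of its change in bond order. In bond order, they are more evenly advanced than in the forecaster's guess of one bond largely made and one only beginning. The two forming bonds have made 33% of their change in bond order on average. The blind forecast that the transition state would be central does not hold: the saddle point is early.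

Turning to the orbitals of the two partners, the gap from the HOMO of partner B to the LUMO of partner A at B3LYP-D3(BJ)/def2-SVP, 5.1 eV, is smaller than the gap from the HOMO of partner A to the LUMO of partner B at B3LYP-D3(BJ)/def2-SVP, 5.5 eV.

That leaves the energy of the step, the number a synthetic chemist turns to for a ring closure like this one. Unless something else is named, an energy here is an enthalpy at ωB97M-V/def2-TZVP on geometries from B3LYP-D3(BJ)/def2-SVP in the gas phase, and a barrier is counted from the complex of the two partners. Between the two ends of the path the step shows a -31.4 kcal/mol reaction energy in enthalpy between the minima at the two ends of the path at ωB97M-V/def2-TZVP//B3LYP-D3(BJ)/def2-SVP in the gas phase. Two continuum solvents are worth a look as well. Going from the gas phase to a conductor-like polarizable continuum model of toluene at B3LYP-D3(BJ)/def2-SVP, in electronic energy, raises the barrier, counted from the separated molecules, by 1.5 kcal/mol. Going from the gas phase to a conductor-like polarizable continuum model of acetonitrile at B3LYP-D3(BJ)/def2-SVP, in electronic energy, raises the barrier, counted from the separated molecules, by 2.9 kcal/mol. Back in the gas phase, with the saddle point and the minima on both sides kept as optimised at B3LYP-D3(BJ)/def2-SVP, the barrier in enthalpy above the complex of the two partners in the gas phase comes to 20.0 kcal/mol at B3LYP-D3(BJ)/def2-SVP, 23.3 kcal/mol at M06-2X/6-311+G(d,p), 17.9 kcal/mol at PBE0-D3(BJ)/def2-SVP, 23.6 kcal/mol at ωB97X-D/6-311+G(d,p) and 21.8 kcal/mol at ωB97M-V/def2-TZVP. The blind forecast of 29.0 kcal/mol for the barrier in enthalpy above the complex of the two partners at ωB97M-V/def2-TZVP//B3LYP-D3(BJ)/def2-SVP in the gas phase was 7.2 kcal/mol too high.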